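Let us begin with what stands on and next to the reacting atoms, and here is the whole step as drawn: `O=[C:6]=[CH2:8].CC(C(C)C)=[C:1]=[O:3]>>C/C(C(C)C)=[C:1]1/[CH2:8][C:6](=O)[O:3]1`. The step drawn here, read from left to right, is a [2+2] cycloaddition of two ketenes to a 4-alkylidene beta-lactone (the diketene type).

What do you see in `[CH2:8]=[C:6]=O`? This is the parent ketene. Its C8 is a methylene end, with two hydrogens as its only substituents. C8 is double-bonded to C6, and C6 is in turn double-bonded to an oxygen that carries no label.

And the other molecule, `CC(=[C:1]=[O:3])C(C)C`? Here the reacting atoms are C1 and O3, joined by a double bond. C1 has one further neighbour, an unlabelled carbon, to which it is also double-bonded. That neighbouring carbon holds a methyl group and an isopropyl group. So both alkyl groups stand one atom away from C1, and neither stands on a reacting atom itself.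

Which atoms have to meet? The methylene carbon C8 meets C1, and the new bond C8-C1 forms. O3 meets C6, and the new bond C6-O3 forms. That makes two new bonds, one between two carbons and one between carbon and oxygen. Does anything break as drawn? No bond does: C8-C6 drops to a single bond, and C1-O3 drops to a single bond.

What is new in `C/C(=[C:1]1/[CH2:8][C:6](=O)[O:3]1)C(C)C`? It has a four-membered ring of C1, C8, C6 and O3. C6 now bears O3 beside its carbonyl oxygen, and C1 now bears O3 and C8 beside its double bond to the carbon with the methyl and isopropyl groups.

Geometries from B3LYP-D3(BJ)/def2-SVP; on them electronic energies in the gas phase, barriers from the separated molecules. Between B3LYP-D3(BJ)/def2-SVP and ωB97M-V/def2-TZVP this step's barrier moves by +2.6 kcal/mol: from 21.4 kcal/mol to 24.0 kcal/mol. Over 266 steps of the class, computed alike, that change has a median of +2.4 kcal/mol; its middle eight tenths run from +0.7 kcal/mol to +3.4 kcal/mol: this step lies inside that span. A next step of this class computed alike: its barrier at B3LYP-D3(BJ)/def2-SVP plus the class's median, give or take 1.7 kcal/mol, is what to expect at ωB97M-V/def2-TZVP: it held in eight of ten or more of these steps. Tried on this step: 23.8 kcal/mol expected, 24.0 kcal/mol found at ωB97M-V/def2-TZVP: off by 0.2 kcal/mol, inside the allowance.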